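Exam question: what is the barrier of the step `O=[C:6]=[C:8](F)F.COC(=O)O[C:2]#[C:1]C(F)(F)F>>COC(=O)O[C:2]1=[C:1](C(F)(F)F)[C:8](F)(F)[C:6]1=O`, and what happens to that number when the kind of energy, the level of theory or the medium is changed?

Two bonds have to form, C8-C1 and C6-C2. Neither reactant is drawn as losing a bond outright, yet C8-C6 drops to a single bond, and C2-C1, a triple bond in the reactant, ends as a double bond. C6 keeps its oxygen and C8 keeps both fluorines, while C2 keeps the oxygen of the methyl carbonate group and C1 keeps the trifluoromethyl group. The drawn product holds a four-membered ring.

As drawn, from left to right, this step is a [2+2] cycloaddition of a ketene with an alkyne to a cyclobutenone.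

How high does the saddle point stand above the two separated molecules? What number takes its place once zero-point energy, enthalpy and free energy enter? What do other levels and solvent models make of the same saddle point?

To fix the terms: the level is ωB97M-V/def2-TZVP//B3LYP-D3(BJ)/def2-SVP in the gas phase, the energies are given in electronic energy and a barrier is counted from the separated molecules, unless something else is named. The starting value is a 13.0 kcal/mol barrier at ωB97M-V/def2-TZVP//B3LYP-D3(BJ)/def2-SVP in the gas phase, in electronic energy, above the separated molecules.

With zero-point energy included, the calculation arrives at a 13.1 kcal/mol barrier at ωB97M-V/def2-TZVP//B3LYP-D3(BJ)/def2-SVP in the gas phase, in electronic energy with zero-point energy, above the separated molecules. As a shift, at B3LYP-D3(BJ)/def2-SVP in the gas phase, electronic energy with zero-point energy in place of electronic energy moves the barrier, counted from the separated molecules, by 0.1 kcal/mol: the two values count as about the same.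

The enthalpy of activation is the difference in enthalpy between the saddle point and the separated molecules, with zero-point energy, thermal terms and pressure-volume work included. For this kind of energy the step has a 12.9 kcal/mol barrier at ωB97M-V/def2-TZVP//B3LYP-D3(BJ)/def2-SVP in the gas phase, in enthalpy, above the separated molecules. As a shift, at B3LYP-D3(BJ)/def2-SVP in the gas phase, enthalpy in place of electronic energy moves the barrier, counted from the separated molecules, by 0.1 kcal/mol: the two values count as about the same.

Free energy is the next kind, and here the step has a 25.7 kcal/mol barrier at ωB97M-V/def2-TZVP//B3LYP-D3(BJ)/def2-SVP in the gas phase, in free energy (harmonic, 1 atm), above the separated molecules. As a shift, at B3LYP-D3(BJ)/def2-SVP in the gas phase, free energy (harmonic, 1 atm) in place of electronic energy raises the barrier, counted from the separated molecules, by 12.7 kcal/mol. Treating the low modes after Grimme brings a 26.6 kcal/mol barrier at ωB97M-V/def2-TZVP//B3LYP-D3(BJ)/def2-SVP in the gas phase, in free energy (low modes after Grimme, 1 atm), above the separated molecules.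

The standard state is the last choice of this kind. The harmonic treatment then brings a 23.8 kcal/mol barrier at ωB97M-V/def2-TZVP//B3LYP-D3(BJ)/def2-SVP in the gas phase, in free energy (harmonic, 1 M), above the separated molecules. The treatment of low modes after Grimme brings a 24.7 kcal/mol barrier at ωB97M-V/def2-TZVP//B3LYP-D3(BJ)/def2-SVP in the gas phase, in free energy (low modes after Grimme, 1 M), above the separated molecules.

Now the same geometries go to other levels: the barrier in electronic energy above the separated molecules in the gas phase, always with the saddle point and the minima on both sides as optimised at B3LYP-D3(BJ)/def2-SVP, comes to 7.9 kcal/mol at B3LYP-D3(BJ)/def2-SVP, 10.5 kcal/mol at B3LYP-D3(BJ)/def2-TZVP, 12.8 kcal/mol at M06-2X/6-311+G(d,p), 7.0 kcal/mol at PBE0-D3(BJ)/def2-SVP and 13.0 kcal/mol at ωB97M-V/def2-TZVP. Each of these also stands as a shift against the level of the geometry. First, going from B3LYP-D3(BJ)/def2-SVP to B3LYP-D3(BJ)/def2-TZVP//B3LYP-D3(BJ)/def2-SVP, in electronic energy in the gas phase, raises the barrier, counted from the separated molecules, by 2.6 kcal/mol. Next, going from B3LYP-D3(BJ)/def2-SVP to M06-2X/6-311+G(d,p)//B3LYP-D3(BJ)/def2-SVP, in electronic energy in the gas phase, raises the barrier, counted from the separated molecules, by 4.9 kcal/mol. Then, going from B3LYP-D3(BJ)/def2-SVP to PBE0-D3(BJ)/def2-SVP//B3LYP-D3(BJ)/def2-SVP, in electronic energy in the gas phase, moves the barrier, counted from the separated molecules, by 0.9 kcal/mol: the two values count as about the same.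

Solvent models come last. For one solvent, going from the gas phase to a conductor-like polarizable continuum model of toluene at B3LYP-D3(BJ)/def2-SVP, in electronic energy, moves the barrier, counted from the separated molecules, by 0.1 kcal/mol: the two values count as about the same. With the second model of that solvent, going from the gas phase to the SMD (solvation model based on density) continuum model of toluene at B3LYP-D3(BJ)/def2-SVP, in electronic energy, moves the barrier, counted from the separated molecules, by 0.7 kcal/mol: the two values count as about the same. For the other solvent, going from the gas phase to a conductor-like polarizable continuum model of acetonitrile at B3LYP-D3(BJ)/def2-SVP, in electronic energy, moves the barrier, counted from the separated molecules, by 0.1 kcal/mol: the two values count as about the same. With its second model, going from the gas phase to the SMD (solvation model based on density) continuum model of acetonitrile at B3LYP-D3(BJ)/def2-SVP, in electronic energy, moves the barrier, counted from the separated molecules, by 0.9 kcal/mol: the two values count as about the same.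

The step ends in `COC(=O)OC1=C(C(F)(F)F)C(F)(F)C1=O`. The reaction shows a -76.3 kcal/mol reaction energy at B3LYP-D3(BJ)/def2-SVP in the gas phase, in electronic energy, between the minima at the two ends of the path. The step has a -78.7 kcal/mol reaction energy at ωB97M-V/def2-TZVP//B3LYP-D3(BJ)/def2-SVP in the gas phase, in electronic energy, between the minima at the two ends of the path.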